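`[CH2:9]=[N+:7]=[N-:4].O=C1C=CC(=O)N1C[CH:3]=[CH2:2]`

The bonds change in a ring of five atoms at the saddle point: C9, N7 and N4 from the small molecule `[CH2:9]=[N+:7]=[N-:4]`, and C3 and C2 from the allyl group of `O=C1C=CC(=O)N1C[CH:3]=[CH2:2]`. As drawn, the three-atom partner has a methylene end, C9, a central nitrogen N7 with a formal positive charge, and an end nitrogen N4 with a formal negative charge. The other molecule has two alkene groups, one inside the imide ring and one at the end of the allyl chain on the imide nitrogen. It is the allyl alkene that reacts here. Two bonds form: C9-C2 is a new bond, and N4-C3 is a new bond as well. C2-C3 drops to a single bond, and C9-N7 drops to a single bond. The product `O=C1C=CC(=O)N1C[C@H:3]1[N:4]=[N:7][CH2:9][CH2:2]1` then holds a new ring, attached through C3 to the methylene group on the imide nitrogen, and the imide ring with its own alkene is untouched.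

For somebody planning this addition, the questions are plain. How high is the barrier, how much energy does ring closure give back, and how far does the answer depend on the level at which it is taken? One convention comes before any energy: barriers are counted from the separated molecules; unless something else is named they are given in electronic energy, in the gas phase, at B3LYP-D3(BJ)/def2-SVP. All structures were optimised at that level, and each further level is a single point on them.

At the geometry's own level, the approach of the two molecules costs a 9.4 kcal/mol barrier in electronic energy above the separated molecules at B3LYP-D3(BJ)/def2-SVP in the gas phase. For the whole step the calculation finds a reaction energy in electronic energy between the separate, relaxed molecules of the two sides at B3LYP-D3(BJ)/def2-SVP in the gas phase that comes to -36.4 kcal/mol.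

The next level keeps the same basis set, and here the step has an 8.9 kcal/mol barrier in electronic energy above the separated molecules at PBE0-D3(BJ)/def2-SVP//B3LYP-D3(BJ)/def2-SVP in the gas phase. Against the starting level, in electronic energy in the gas phase, the change from B3LYP-D3(BJ)/def2-SVP to PBE0-D3(BJ)/def2-SVP//B3LYP-D3(BJ)/def2-SVP moves the barrier, counted from the separated molecules, by 0.5 kcal/mol, which counts as about the same. Ring closure comes with a reaction energy in electronic energy between the separate, relaxed molecules of the two sides at PBE0-D3(BJ)/def2-SVP//B3LYP-D3(BJ)/def2-SVP in the gas phase that comes to -44.4 kcal/mol.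

What do the three remaining levels say? One of them yields a 14.9 kcal/mol barrier in electronic energy above the separated molecules at M06-2X/def2-TZVP//B3LYP-D3(BJ)/def2-SVP in the gas phase. Set beside the geometry's own level, in electronic energy in the gas phase, the change from B3LYP-D3(BJ)/def2-SVP to M06-2X/def2-TZVP//B3LYP-D3(BJ)/def2-SVP raises the barrier, counted from the separated molecules, by 5.5 kcal/mol. Another one assigns the step a 13.8 kcal/mol barrier in electronic energy above the separated molecules at ωB97X-D/6-311+G(d,p)//B3LYP-D3(BJ)/def2-SVP in the gas phase, and in electronic energy in the gas phase, the change from B3LYP-D3(BJ)/def2-SVP to ωB97X-D/6-311+G(d,p)//B3LYP-D3(BJ)/def2-SVP raises the barrier, counted from the separated molecules, by 4.4 kcal/mol. The remaining one returns a 13.9 kcal/mol barrier in electronic energy above the separated molecules at ωB97M-V/def2-TZVP//B3LYP-D3(BJ)/def2-SVP in the gas phase. Here too the shift has its own number: in electronic energy in the gas phase, the change from B3LYP-D3(BJ)/def2-SVP to ωB97M-V/def2-TZVP//B3LYP-D3(BJ)/def2-SVP raises the barrier, counted from the separated molecules, by 4.5 kcal/mol.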